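`O=[C:2]1[CH:4]=[C:9](c2ccccc2)[C@H:3]1Cl`

The chlorine atom sits on C3, the one saturated ring carbon, which also carries a hydrogen and is the stereocentre of the molecule. One neighbour of C3 is C2, the carbonyl carbon; the other is C9, which bears the phenyl group. C4 carries a hydrogen and links C2 to C9, and the ring double bond is drawn between C4 and C9. The reaction as drawn is `O=[C:2]1[CH:4]=[C:9](c2ccccc2)[C@H:3]1Cl>>O=[C:2]=[CH:4]/[C:9](c1ccccc1)=[CH:3]/Cl`. The reactant is a cyclobutenone, with four carbon atoms in its ring. The product is a vinylketene made of the same atoms, so the step is the isomerisation of a single molecule with no partner. The ring holds three carbon-carbon single bonds as drawn, and the product shows which of them is lost. C2 and C3 stand at the two ends of the open four-carbon chain, so C2-C3 breaks. The other three ring bonds stay in place and change their drawn order. C2-C4 rises to a double bond, which gives C2 one double bond to oxygen and one to C4: this is the ketene unit. C4-C9 drops to a single bond. C9-C3 rises to a double bond, so C3 is a stereocentre no more, and its chlorine now stands on a doubly bonded carbon. The phenyl group stays on C9, and C4 and C3 each keep their hydrogen. Outside the phenyl ring, the reactant has one carbon-carbon double bond as drawn and the product has two. All of these changes belong to the same step. How high does the saddle point between these two structures lie?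

No structure was relaxed in a solvent: each number there rests on single points at the gas-phase geometries and is set against the gas phase; energies are electronic, at B3LYP-D3(BJ)/def2-SVP, the barrier counted from the minimum at the reactant end of the path; 0.5 kcal/mol or less counts as about the same. The calculation puts this ring opening at a barrier of 23.4 kcal/mol in the gas phase. In the conductor-like model acetonitrile raises the barrier by 2.2 kcal/mol and toluene raises it by 1.2 kcal/mol. In SMD acetonitrile raises the barrier by 2.7 kcal/mol and toluene raises it by 1.8 kcal/mol. The two continuum models part most for toluene: SMD gives a barrier 0.6 kcal/mol higher than the conductor-like model. By charge is meant the IAO charge. The labelled atoms are the four ring carbons as drawn, namely the carbonyl carbon C2, the chlorine-bearing C3, the hydrogen-bearing C4 and the phenyl-bearing C9: at them C2-C3 breaks, C2-C4 and C9-C3 each rise to a double bond, and C4-C9 drops to a single bond. The labelled atoms bear 0.21 e more charge, whatever its sign, at the transition state than at the reactant end of the path. Take 100 steps computed alike whose labelled atoms bear over 0.10 e more charge, signs aside, at the transition state: acetonitrile in the conductor-like model lowers the barrier in 64 of them, leaves it about the same in 20 and raises it in 16; this step is among the 16 with the higher barrier; in SMD acetonitrile raises this step's barrier.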